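Notes to self, groups on the reacting atoms come first, in `CC(=O)[CH:7]=[N+:2]=[N-:8].CO/[CH:6]=[CH:4]/C>>CO[C@H:6]1[N:8]=[N:2][C@H:7](C(C)=O)[C@@H:4]1C`: an acetyl group on C7, a methoxy group on C6, a methyl group on C4. As drawn, from left to right, this step is a 1,3-dipolar cycloaddition of a diazo compound to an alkene.

Take the diazo compound on its own, `CC(=O)[CH:7]=[N+:2]=[N-:8]`. C7 carries one hydrogen and the acetyl group, whose carbonyl carbon is bonded directly to C7. C7 is doubly bonded to N2, and N2 is doubly bonded to the terminal atom N8. N2 is drawn with a formal positive charge, N8 with a formal negative charge.

Now the alkene, `CO/[CH:6]=[CH:4]/C`. C6 is doubly bonded to C4. C6 carries one hydrogen and the methoxy group, attached through its oxygen; C4 carries one hydrogen and the methyl group. The methoxy and methyl groups are drawn trans across that double bond.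

Two bonds form. C7-C4 joins the carbon with the acetyl group to the carbon with the methyl group. N8-C6 joins the terminal nitrogen to the carbon with the methoxy group. C7-N2 drops to a single bond, and C4-C6 drops to a single bond. N2-N8 is drawn as a double bond on both sides of the arrow. Note for later: no bond inside the acetyl, methoxy or methyl groups stands among the changes.

New in `CO[C@H:6]1[N:8]=[N:2][C@H:7](C(C)=O)[C@@H:4]1C` is a five-membered ring made of C6, N8, N2, C7 and C4, with its nitrogen atoms neighbours in the ring. The formal charges on N2 and N8 are gone. C6, C7 and C4 are stereocentres as drawn, each bearing one hydrogen and its methoxy, acetyl or methyl group, in that order.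

Both barriers count from the separated molecules, at B3LYP-D3(BJ)/def2-SVP in the gas phase, with geometries and harmonic frequencies of that level; in this class two molecules meet at the saddle point. Vibrations keep half a quantum each even at absolute zero: the zero-point energy; its change on the way to the saddle point goes into the barrier. In electronic energy 19.0 kcal/mol, with zero-point energy 19.8 kcal/mol: this reaction's correction comes to +0.8 kcal/mol. 641 reactions counted for the class: a median correction of +1.6 kcal/mol, four in five between +1.2 kcal/mol and +2.0 kcal/mol. What to try on a further reaction of the class: add 1.6 kcal/mol, allow a margin of 0.4 kcal/mol; at least four cases in five stayed inside that. Here: 19.0 kcal/mol plus 1.6 kcal/mol makes 20.6 kcal/mol, against 19.8 kcal/mol computed: 0.8 kcal/mol apart, outside the margin.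

How often such an estimate holds was counted on some computed cases of the class; for further cases it may hold less often.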